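`C[N+:3]([C-:1](C1CCCC1)[CH:8]=[CH2:2])=[CH2:9]>>C[N:3]1[C:1](C2CCCC2)=[CH:8][CH2:2][CH2:9]1`

`C[N+:3]([C-:1](c1ccccc1F)[CH:8]=[CH2:2])=[CH2:9]>>C[N:3]1[C:1](c2ccccc2F)=[CH:8][CH2:2][CH2:9]1`

The two reactions drawn here belong to one class: read from left to right, each is a 1,5-electrocyclisation of a C-vinyl azomethine ylide.

The single change between the two structures is the group on C1: a saturated carbocycle bound through one of its ring carbons in the cyclopentyl member, and a benzene ring bound to C1, with fluorine on the ring carbon next to the point of attachment, in the 2-fluorophenyl member. Everything else is the same in the cyclopentyl member and the 2-fluorophenyl member. N3 carries a methyl group and a positive formal charge, and C1 carries a negative formal charge. N3 is double-bonded to the methylene carbon C9 and single-bonded to C1; C1 is single-bonded to C8, and C8 is double-bonded to the terminal methylene carbon C2. The two ends of this open chain join: C9-C2 forms, and no bond breaks. N3-C9 drops to a single bond, C8-C2 drops to a single bond, and C1-C8 rises to a double bond. The changed group sits on C1, the middle atom of the chain, two bonds away from each of C2 and C9, and it stays on C1 in the product. Each product is an uncharged five-membered ring of one nitrogen and four carbons, with the methyl group on the nitrogen.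

Electronic energy and the level B3LYP-D3(BJ)/def2-SVP hold for every barrier here; gaps of 1.0 kcal/mol or less are left uncalled; no structure is optimised anew in the solvent model: the geometries are the gas-phase ones; the two barriers have one kind of zero: the reactant at its lowest located minimum.

The cyclopentyl member's barrier stands at 10.4 kcal/mol and the 2-fluorophenyl member's at 12.0 kcal/mol in the gas phase: the two lie 1.6 kcal/mol apart, and the cyclopentyl member has the lower barrier.

In a conductor-like polarizable continuum model of toluene, the cyclopentyl member has a barrier of 10.5 kcal/mol and the 2-fluorophenyl member one of 11.9 kcal/mol; between the two lies a gap of 1.4 kcal/mol, the cyclopentyl member being the lower.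

The change from the gas phase to the conductor-like model of toluene moves the cyclopentyl member's barrier by +0.1 kcal/mol and the 2-fluorophenyl member's by -0.1 kcal/mol; the gap, the 2-fluorophenyl member's barrier less the cyclopentyl member's, goes from +1.6 kcal/mol to +1.4 kcal/mol: a move of 0.2 kcal/mol.

Across 123 counted pairs of 79 reactions in this class, a barrier's move has a median size of 0.1 kcal/mol, a gap's move one of 0.1 kcal/mol, and eight of ten gaps move by no more than 0.5 kcal/mol; among the 61 pairs with a called gap in the gas phase the order is the same in the conductor-like model of toluene for 52, the other way round for none and too close to call for 9; the count holds this pair too.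

As for a further pair of this class, the gap in the conductor-like model of toluene is usually found within 0.5 kcal/mol of the gap in the gas phase; a barrier by itself moves by 0.1 kcal/mol in the median, no further than a gap (0.1 kcal/mol); what is counted is how the change of medium carries through a pair, not the error of the continuum model.

For this pair the gap's move is 0.2 kcal/mol: within the 0.5 kcal/mol of eight in ten; and the order stands: the lower barrier is the cyclopentyl member's in the gas phase and in the conductor-like model of toluene.

How often such an estimate holds was counted on some computed cases of the class; for further cases it may hold less often.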